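`CC(C)(C)Oc1cc[c:5](-[c:2]2[n:7][o:1][c:8](=O)[o:6]2)cn1>>CC(C)(C)Oc1cc[c:5]([N:7]=[C:2]=[O:6])cn1.O=[C:8]=[O:1]`

`O=[c:8]1[o:1][n:7][c:2](-[c:5]2ccc(-c3ncco3)nc2)[o:6]1>>O=[C:8]=[O:1].c1coc(-c2cc[c:5]([N:7]=[C:2]=[O:6])cn2)n1`

The two reactions shown share their class: either one, taken from left to right as drawn, is a loss of carbon dioxide from a dioxazolone to an isocyanate (the Lossen type).

The single change between the two structures is one group on the pyridine ring: the tert-butoxy member carries a tert-butoxy group there, joined through its oxygen atom, and the oxazol-2-yl member an oxazol-2-yl group, joined through the oxazole carbon that stands between that ring's oxygen and nitrogen. On the left-hand side of each reaction stands one molecule, a pyridine bearing a five-membered dioxazolone ring. That ring runs C2, N7, O1, C8, O6 and back to C2; C8 also carries a carbonyl oxygen outside the ring, and C2 is joined to C5 of the pyridine. On the right-hand side stand two molecules, the pyridyl isocyanate and carbon dioxide. The right-hand side has one bond that the left-hand side lacks, C5-N7. The bonds C5-C2, N7-O1 and C8-O6 are gone. C2-O6 rises to a double bond in the isocyanate, and O1-C8 rises to a double bond in carbon dioxide. Away from these atoms, on both sides, the changed group stands on the pyridine carbon bonded to the ring nitrogen, three ring bonds from C5 by either way round.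

The structures of reactants and products were optimised once, in the gas phase, and both media use them; either member's reaction energy is a difference between the separate, relaxed molecules of the two sides: right-hand side less left-hand side; neither the kind of energy nor the level changes: each number is an electronic reaction energy at B3LYP-D3(BJ)/def2-SVP; which member has the lower, that is the more negative, reaction energy is said only for differences above 1.0 kcal/mol.

The tert-butoxy member's reaction energy in the gas phase amounts to -39.3 kcal/mol, the oxazol-2-yl member's to -42.0 kcal/mol: the oxazol-2-yl member is lower in reaction energy by 2.7 kcal/mol.

In a conductor-like polarizable continuum model of toluene, -38.8 kcal/mol is computed as the reaction energy of the tert-butoxy member, -41.7 kcal/mol as that of the oxazol-2-yl member; the difference comes to 2.9 kcal/mol, and the lower value belongs to the oxazol-2-yl member.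

The difference, the oxazol-2-yl member's reaction energy less the tert-butoxy member's, is itself a reaction energy: that of a formal exchange, the oxazol-2-yl member's reaction run forwards and the tert-butoxy member's run backwards.

The shifts from the gas phase to the conductor-like model of toluene are +0.5 kcal/mol (the tert-butoxy member) and +0.3 kcal/mol (the oxazol-2-yl member): the difference goes from -2.7 kcal/mol to -2.9 kcal/mol, a change of 0.2 kcal/mol.

For this class the count runs over 269 pairs, which draw on 190 reactions: the median sizes are 0.6 kcal/mol for the shift of a reaction energy and 0.1 kcal/mol for the change of a difference; in eight pairs out of ten the change stays at 0.3 kcal/mol or less; ranking is possible in the gas phase for 104 pairs: in the conductor-like model of toluene the ranking comes out the same in 100, opposite in none, too close to call in 4; this pair is part of that count.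

Given a further pair from this class, take the difference as it stands in the gas phase and use that value in the conductor-like model of toluene: eight pairs out of ten stay within 0.3 kcal/mol; in 100 of the 104 ranked pairs the lower member stays the same; for a single reaction energy the median shift is 0.6 kcal/mol, two times the difference's 0.1 kcal/mol or more; the 0.3 kcal/mol reflects how the differences scatter, not how accurate the continuum model is.

The rule, applied to this pair, misses by 0.2 kcal/mol, within the 0.3 kcal/mol allowed; the ranking is the same both times: the oxazol-2-yl member lies lower in the gas phase and in the conductor-like model of toluene.

How often such an estimate holds was counted on some computed cases of the class; for further cases it may hold less often.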